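The bonds to be made and broken in `C/[N:4]=[CH:6]/[CH:2]=[C:8](/c1ccoc1)[CH3:1]>>C[NH:4]/[CH:6]=[CH:2]\[C:8](c1ccoc1)=[CH2:1]` are H1-N4, which forms, and H1-C1, which breaks. As drawn, from left to right, this step is a [1,5] sigmatropic shift of hydrogen from a methyl group, cis to the imine carbon and facing the lone pair of nitrogen, to the nitrogen of a 1-azadiene, giving a dienamine.

The reactant `C/[N:4]=[CH:6]/[CH:2]=[C:8](\[CH3:1])c1ccoc1` is an azadiene. N4 carries a methyl group and a double bond to C6. C6 bears one hydrogen and a single bond to C2, and C2 bears one hydrogen and a double bond to C8. C8 carries two substituents: a furan ring, joined through a carbon beta to the ring oxygen, and the methyl carbon C1, one of whose three hydrogens is H1. The five atoms C1, C8, C2, C6 and N4 form an open chain, and H1 passes from one end of it to the other. The new dienamine `[CH2:1]=[C:8](/[CH:2]=[CH:6]\[NH:4]C)c1ccoc1` has a methylene end at C1, and N4 now bears the former H1, its methyl group and C6. C1-C8 rises to a double bond and C2-C6 rises to a double bond, while C8-C2 and C6-N4 each drop to a single bond.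

Barriers from the reactant at its lowest located minimum, in electronic energy, in the gas phase, on geometries optimised at B3LYP-D3(BJ)/def2-SVP. This step's barrier is 27.4 kcal/mol at B3LYP/def2-SVP and 26.5 kcal/mol at B3LYP-D3(BJ)/def2-SVP: it moves by -0.9 kcal/mol. Computed alike, 193 steps of its class show a median move of -0.7 kcal/mol; the middle eight tenths reach from -1.4 kcal/mol to -0.4 kcal/mol: this step lies inside that span. For a next step of this class computed alike, add the class's median to its barrier at B3LYP/def2-SVP and allow 0.7 kcal/mol either way for the barrier at B3LYP-D3(BJ)/def2-SVP: eight of ten or more of the steps counted came within the allowance. With no median added, this step's two barriers, 27.4 kcal/mol and 26.5 kcal/mol, are 0.9 kcal/mol apart; the sum comes to 26.7 kcal/mol with the median, 0.2 kcal/mol away: within the allowance. This step is itself among the 193 steps counted.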